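`C[C@@H:5]1[O:7][O:6][O:8][C@H:9]1C`

From the drawing: each of the two reacting carbons, C5 and C9, carries one methyl group and one hydrogen. The step as drawn is `C[C@@H:5]1[O:7][O:6][O:8][C@H:9]1C>>C[CH:5]=[O:7].C/[CH:9]=[O+:8]\[O-:6]`. The step drawn here, read from left to right, is a cycloreversion of a primary ozonide to a carbonyl oxide and a carbonyl compound. The left side is one molecule, `C[C@@H:5]1[O:7][O:6][O:8][C@H:9]1C`, a five-membered ring of C5, O7, O6, O8 and C9, with its three oxygens in a row and O6 in the middle. The right side has two molecules. The carbonyl compound `C[CH:5]=[O:7]` is acetaldehyde, built from C5 and O7. The carbonyl oxide `C/[CH:9]=[O+:8]\[O-:6]` holds C9, O8 and O6, with a formal positive charge on O8 and a formal negative charge on O6. Two bonds break: C9-C5 and O6-O7. C5-O7 rises to a double bond, and C9-O8 rises to a double bond. No bond joins two atoms that were apart in the ring. Reaction energies are differences between the separate, relaxed molecules of the two sides; the comparison is of electronic energies in the gas phase; one set of geometries, optimised at B3LYP-D3(BJ)/def2-SVP, serves both levels. The reaction energy of this step is -2.2 kcal/mol at B3LYP-D3(BJ)/def2-SVP, -7.0 kcal/mol at B3LYP-D3(BJ)/def2-TZVP, a shift of -4.8 kcal/mol. Among the 31 steps counted for this class, the median shift is -5.3 kcal/mol and eight of ten fall between -6.1 kcal/mol and -4.4 kcal/mol; this step, one of those counted, lies inside that span. Given a further step of the class, the reaction energy at B3LYP-D3(BJ)/def2-TZVP is estimated as the one at B3LYP-D3(BJ)/def2-SVP less 5.3 kcal/mol, give or take 0.9 kcal/mol, as far as that span reaches from the median; it is the shift's spread that the margin measures: how near either level comes to the true value is another matter. On this step: -2.2 kcal/mol less 5.3 kcal/mol gives -7.5 kcal/mol; at B3LYP-D3(BJ)/def2-TZVP the calculation gives -7.0 kcal/mol, 0.5 kcal/mol away, inside the margin.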